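In the substrate `c12c(=O)c(C)c([nH]c1[n:2]ccc2)-c1ccc(C(F)(F)F)cc1`, N2 is a ring nitrogen with no hydrogen on it. One neighbour of N2 is a ring carbon bearing hydrogen; the other is a fusion carbon that also carries the second ring nitrogen, the one with a hydrogen. In the allyl bromide `[Br:4][CH2:3]C=C`, C3 is a methylene carbon bonded to Br4 and to a vinyl group. On the product side stand `c1(=O)c(C)c([nH]c2[n+:2](cccc21)[CH2:3]C=C)-c1ccc(C(F)(F)F)cc1` and `[Br-:4]`.

N2-C3 forms and C3-Br4 breaks. In the product, N2 carries a formal positive charge and Br4 is a bromide anion.

In kind, the step is a substitution of halide by a pyridine-type ring nitrogen.

How high is the saddle point of this step? For this question, barriers count from the isolated molecules, as gas-phase electronic energy, except where stated. OrbMol v2 (a neural network potential) supplied both energies and geometries. In the calculation this step has a 30.6 kcal/mol barrier in electronic energy above the separated molecules. A single initial conformer underlies the barrier.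

Does that number change with the kind of energy? The treatment of low modes after Grimme places the entropy of each vibration between that of a harmonic oscillator and that of a free rotor, the softer vibrations lying closer to the rotor, while zero-point energy and enthalpy remain harmonic. Free energy (1 atm, 298 K, low modes after Grimme) in place of electronic energy raises the barrier from the separated molecules by 13.8 kcal/mol. The step then has a 44.4 kcal/mol barrier in free energy above the separated molecules.

And what if the two partners are taken together, as a minimum of their own on the reactant side? From the complex of the two partners the electronic barrier is 6.7 kcal/mol higher than from the separated molecules. Here the step has a 37.3 kcal/mol barrier in electronic energy above the two partners' complex. With free energy, the step has a 37.9 kcal/mol barrier in free energy above the complex of both partners. The potential was trained to match ωB97M-V in def2-TZVPD.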